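This discussion begins at the reactant end of the path, with the left side of the scheme `C[Si](C)(C)C[C:8](=[CH2:7])[CH2:2][N:6]=[N+:9]=[N-:5]>>C[Si](C)(C)C[C:8]([CH2:7][N:5]=[N+:9]=[N-:6])=[CH2:2]`. As drawn, from left to right, this step is a [3,3]-sigmatropic shift of an allylic azide (Winstein rearrangement). The molecules on the two sides of this step are the same, though atoms have changed places: the step is degenerate.

On the left, C2 is a methylene carbon with two neighbours of interest: C8, to which it is joined by a single bond, and N6, the nitrogen of the azide group that is attached to carbon. The azide chain continues from N6 through N9, which bears the formal positive charge, to the terminal N5, which bears the formal negative charge; N6-N9 and N9-N5 are both drawn as double bonds. C8 is the middle carbon of the three-carbon chain C2, C8, C7. It carries a double bond to the methylene end C7, and its third substituent is a methylene group that holds the trimethylsilyl group. On the right, the same skeleton appears with the azide group attached through N5 at C7, and N6 is now the terminal nitrogen. Reading across the two sides, N5-C7 forms and N6-C2 breaks, while C8-C7 drops to a single bond and C2-C8 rises to a double bond. N9 stays bonded to both N5 and N6 on both sides.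

A quantitative account of this step needs two conventions. Here energies are given in electronic energy at B3LYP-D3(BJ)/def2-SVP in the gas phase and a barrier is counted from the minimum at the reactant end of the path, unless something else is named. In addition, by bond order is meant the Wiberg bond order in the IAO basis.

The pair of bonds to watch along the path is N5-C7, the one that forms, and N6-C2, the one that breaks. 2% into the stretch of the path in which the bonds change, the electronic energy at B3LYP-D3(BJ)/def2-SVP in the gas phase stands at 8.8 kcal/mol above the minimum at the reactant end of the path; N5-C7 is 2.62 Å long (bond order 0.05), N6-C2 is 1.54 Å long (0.88).

Where does the transition state lie on this path? The transition state is reached at 50% of the stretch of the path in which the bonds change. The path runs in one stage.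

How far have the bond changes come at that saddle point? Judged by how far the bond changes have come at the transition state, 50% on average (under 40% early, over 60% late), the transition state is central; the per cent of the stretch says where it lies on the way, which is another measure.

How high is the barrier to this step? The calculation finds a 24.8 kcal/mol barrier at B3LYP-D3(BJ)/def2-SVP in the gas phase, in electronic energy, above the minimum at the reactant end of the path. Beside that value stands a 27.7 kcal/mol barrier at ωB97M-V/def2-TZVP//B3LYP-D3(BJ)/def2-SVP in the gas phase, in electronic energy, above the minimum at the reactant end of the path.

The same atoms are in view once more: N5 with C7, and N6 with C2. 98% into the stretch of the path in which the bonds change, the electronic energy at B3LYP-D3(BJ)/def2-SVP in the gas phase stands at 8.9 kcal/mol above the minimum at the reactant end of the path; N5-C7 is 1.54 Å long (bond order 0.88), N6-C2 is 2.61 Å long (0.05). At 98% of that stretch the path is not yet at its end: the energy there lies 8.9 kcal/mol above the minimum at the product end of the path. The step has a reaction energy of 0.0 kcal/mol at B3LYP-D3(BJ)/def2-SVP in the gas phase, in electronic energy, between the minima at the two ends of the path.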